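A: How high is the barrier for this step, and how far does the number differ from one level of theory to another?

B: The bonds to name are those of `COC(=O)[N:2]=[N+:4]=[N-:9].C[C:6]#[C:8]C(F)F>>COC(=O)[n:2]1[n:4][n:9][c:8](C(F)F)[c:6]1C`: N2-C6 forms and N9-C8 forms, two new bonds. No bond is drawn as broken. N2-N4, N4-N9 and C6-C8 stay as links between the same atoms, and in the product each of them stands in the five-membered ring, which runs N2, N4, N9, C8, C6. N2 carries the methoxycarbonyl group, C6 the methyl group and C8 the difluoromethyl group. As drawn, from left to right, this step is a 1,3-dipolar cycloaddition of an azide to an alkyne.

To put a number on this step we need a saddle point. It was optimised, along with the minima on both sides, at B3LYP-D3(BJ)/def2-SVP in the gas phase, and every other level here is a single point on those geometries. At the saddle point the reacting atoms form a ring of five atoms. How high does that saddle point stand above the starting complex? What does each of the other levels give for it? And how far does each of them stand from the geometry's own level?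

Let us take these in turn. Energies are given in electronic energy at B3LYP-D3(BJ)/def2-SVP in the gas phase, unless something else is named, and a barrier is counted from the complex of the two partners. The geometry's own level is our starting point, with a 22.1 kcal/mol barrier at B3LYP-D3(BJ)/def2-SVP in the gas phase, in electronic energy, above the complex of the two partners. Keep the functional and change the basis set, and the calculation gives a 20.7 kcal/mol barrier at B3LYP-D3(BJ)/6-31G(d)//B3LYP-D3(BJ)/def2-SVP in the gas phase, in electronic energy, above the complex of the two partners. With that basis set kept, a second functional yields a 25.5 kcal/mol barrier at M06-2X/6-31G(d)//B3LYP-D3(BJ)/def2-SVP in the gas phase, in electronic energy, above the complex of the two partners. With the basis set of the geometry's own level, a third functional yields a 25.1 kcal/mol barrier at ωB97X-D/def2-SVP//B3LYP-D3(BJ)/def2-SVP in the gas phase, in electronic energy, above the complex of the two partners.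

Now the reaction energies, taken in the same order, for the step that closes the ring. The geometry's own level has a reaction energy of -61.3 kcal/mol at B3LYP-D3(BJ)/def2-SVP in the gas phase, in electronic energy, between the minima at the two ends of the path. The single point with the other basis set has a reaction energy of -62.7 kcal/mol at B3LYP-D3(BJ)/6-31G(d)//B3LYP-D3(BJ)/def2-SVP in the gas phase, in electronic energy, between the minima at the two ends of the path. The second functional brings a reaction energy of -67.0 kcal/mol at M06-2X/6-31G(d)//B3LYP-D3(BJ)/def2-SVP in the gas phase, in electronic energy, between the minima at the two ends of the path. The third functional brings a reaction energy of -69.1 kcal/mol at ωB97X-D/def2-SVP//B3LYP-D3(BJ)/def2-SVP in the gas phase, in electronic energy, between the minima at the two ends of the path.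

That leaves the last question, the distance of each barrier from the geometry's own level, and we keep the same order once more. We begin with the change of basis set: from B3LYP-D3(BJ)/def2-SVP to B3LYP-D3(BJ)/6-31G(d)//B3LYP-D3(BJ)/def2-SVP the barrier, counted from the complex of the two partners, falls by 1.4 kcal/mol; both barriers are in electronic energy in the gas phase. For the second functional, from B3LYP-D3(BJ)/def2-SVP to M06-2X/6-31G(d)//B3LYP-D3(BJ)/def2-SVP the barrier, counted from the complex of the two partners, rises by 3.4 kcal/mol; both barriers are in electronic energy in the gas phase. For the third functional, from B3LYP-D3(BJ)/def2-SVP to ωB97X-D/def2-SVP//B3LYP-D3(BJ)/def2-SVP the barrier, counted from the complex of the two partners, rises by 3.0 kcal/mol; both barriers are in electronic energy in the gas phase. Outside that comparison, ωB97M-V/def2-TZVP, which benchmarks usually find more accurate, gives this step a barrier of 25.1 kcal/mol and a reaction energy of -63.9 kcal/mol on the same geometries.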